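In `Cl/[C:7](=[CH:5]\CCCC[CH:9]=[CH2:4])[CH:8]=[CH2:2]>>Cl[C:7]1=[CH:8][CH2:2][CH2:4][C@@H:9]2CCCC[C@@H:5]21`, a chlorine sits on C7, the carbon joined to both C5 and C8, while C2 and C4 are unsubstituted methylene ends. A chain of four methylene groups links C5 to C9, so the two reacting units belong to one molecule. The step drawn here, read from left to right, is an intramolecular Diels-Alder reaction. As drawn, two bonds form, C5-C9 and C2-C4. C7-C8 rises to a double bond, C5-C7 drops to a single bond, C8-C2 drops to a single bond and C9-C4 drops to a single bond. The new ring holds C2, C4, C9, C5, C7 and C8, and the chain closes a second ring through C5-C9. The chlorine stays on C7 in the drawn product, `ClC1=CCC[C@@H]2CCCC[C@H]12`, which carries two fused six-membered rings.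

From these structures the forecaster reasoned that the chain would be long enough for the alkene end to reach C5 with ease. It reasoned that neither partner would carry a strong donor or acceptor and that the chlorine on C7 would perturb the diene unit only mildly. The barrier should therefore be close to that of a simple thermal reaction between two unactivated partners. The forecaster expected a single stage with no intermediate. The forecaster thought the tether would pull C5 and C9 toward one another, so that C5-C9 should change before C2-C4. The transition state should sit central between reactant and product, since the new bonds should still be forming there.

The path itself can now be followed. What follows is electronic energy at B3LYP-D3(BJ)/def2-SVP in the gas phase, with each barrier counted from the minimum at the reactant end of the path, wherever nothing else is named. The bond orders are of Wiberg's kind, in the IAO basis. Take C5-C9 and C2-C4 as the bonds to watch: once 1% of the stretch of the path in which the bonds change lies behind, the electronic energy at B3LYP-D3(BJ)/def2-SVP in the gas phase has come to 5.7 kcal/mol above the minimum at the reactant end of the path; C5-C9 measures 2.72 Å (bond order 0.05), C2-C4 measures 2.73 Å (0.06).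

Where does the transition state lie? The transition state is reached at 44% of the stretch of the path in which the bonds change. The blind forecast that the transition state would be central does not hold: judged by how far the bond changes have come at the transition state, 34% on average (under 40% early, over 60% late), the transition state is early; the per cent of the stretch says where it lies on the way, which is another measure.

How high is the climb to that point? The calculation puts it at a barrier of 20.9 kcal/mol above the minimum at the reactant end of the path, in electronic energy at ωB97M-V/def2-TZVP//B3LYP-D3(BJ)/def2-SVP in the gas phase. Beside it stands a barrier of 15.0 kcal/mol above the minimum at the reactant end of the path, in electronic energy at B3LYP-D3(BJ)/def2-SVP in the gas phase. The blind forecast of 21.0 kcal/mol for the barrier in electronic energy above the minimum at the reactant end of the path at B3LYP-D3(BJ)/def2-SVP in the gas phase came out 6.0 kcal/mol too high.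

Do C5-C9 and C2-C4 change at one moment or in sequence? C5-C9 reaches half of its change at 56% of the stretch of the path in which the bonds change, and C2-C4 reaches half of its change at 52% of that stretch. The blind forecast that C5-C9 would change before C2-C4 along the path stays open: the calculation does not settle it. The forecast that the path would run in one stage holds: the path has a single stage.

C5-C9 and C2-C4 are worth reading once more: once 73% of the stretch of the path in which the bonds change lies behind, the electronic energy at B3LYP-D3(BJ)/def2-SVP in the gas phase has come to 1.2 kcal/mol below the minimum at the reactant end of the path; C5-C9 measures 2.05 Å (bond order 0.72), C2-C4 measures 1.89 Å (0.82). From the point at 73% of that stretch the energy has 41.1 kcal/mol yet to fall to the minimum at the product end of the path. The step as a whole has a -42.3 kcal/mol reaction energy between the minima at the two ends of the path, in electronic energy at B3LYP-D3(BJ)/def2-SVP in the gas phase.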